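`C[C@:2]1([CH:5]=O)[CH:3]=[CH:8][CH:1]=[C:4]1C(F)(F)F`

The bond to be made is C5-C3 and the bond to be broken is C5-C2, in the reaction `C[C@:2]1([CH:5]=O)[CH:3]=[CH:8][CH:1]=[C:4]1C(F)(F)F>>C[C:2]1=[C:4](C(F)(F)F)[CH:1]=[CH:8][C@@H:3]1[CH:5]=O`. The step drawn here, read from left to right, is a [1,5]-sigmatropic shift of an acyl group around a cyclopentadiene ring.

What is the reactant? It has a five-membered carbon ring of C2, C3, C8, C1 and C4. C3-C8 and C1-C4 are its two double bonds, and the single bond C8-C1 links them. C2 is the one ring atom with four single bonds and carries no hydrogen. Its ring neighbours are C3 and C4, and its two other bonds go to a methyl group and to a formyl group. The carbon of that formyl group is C5, which bears a doubly bonded oxygen and one hydrogen. C2 is a stereocentre.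

What sits on the other ring atoms? C3 bears one hydrogen, and so do C8 and C1. C4 bears the trifluoromethyl group and no hydrogen. C3 is the ring neighbour of C2 on one side, and C4 is its neighbour on the other. The atom that receives the formyl group is therefore the one with a hydrogen, and the trifluoromethyl-bearing atom stays out of the new bond.

Which other bonds change? Four ring bonds change their order. C2-C4 rises to a double bond, and C8-C1 rises to a double bond. C3-C8 drops to a single bond, and C1-C4 drops to a single bond.

What is new in the product, `C[C:2]1=[C:4](C(F)(F)F)[CH:1]=[CH:8][C@@H:3]1[CH:5]=O`? C3 now bears the formyl group beside its hydrogen, and it is the stereocentre. C2 keeps its methyl group and is a doubly bonded ring atom.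

Gas phase, electronic energies, barriers from the reactant at its lowest located minimum; the geometries come from B3LYP-D3(BJ)/def2-SVP.

From B3LYP-D3(BJ)/def2-SVP to B3LYP-D3(BJ)/def2-TZVP this step's barrier goes from 14.2 kcal/mol to 13.3 kcal/mol: by -0.9 kcal/mol.

In its class, 136 steps computed alike, the same change comes to +0.3 kcal/mol in the median and to between -0.4 kcal/mol and +0.8 kcal/mol in eight of ten: this step lies under the lower end of that span.

A small median move, +0.3 kcal/mol: what counts on a next step of this class computed alike is the allowance, 0.7 kcal/mol around the barrier at B3LYP-D3(BJ)/def2-SVP with the median added: it held in eight of ten or more of these steps.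

For this step the sum is 14.5 kcal/mol and the barrier at B3LYP-D3(BJ)/def2-TZVP 13.3 kcal/mol: 1.2 kcal/mol apart, outside the allowance; without the median added the miss is 0.9 kcal/mol; this step is one of the 136 steps counted.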